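The forecaster thought at once of two hydrogens leaving as a pair. The starting material `N[NH:8][O:2][NH2:9]` carries H8 on N8 and H9 on N9, and O2 sits between these two nitrogens. In the step `N[NH:8][O:2][NH2:9]>>[H][H].[NH2+]=[N:8][O:2][NH-:9]` the N8-H8 bond breaks, the N9-H9 bond breaks, and the H8-H9 bond forms. The five atoms H8, N8, O2, N9 and H9 make up the ring of the transition state. What stays behind is `[NH-:9][O:2][N:8]=[NH2+]`, drawn with a positive charge on the terminal nitrogen and a negative charge on N9.

The forecaster reasoned that both hydrogens sit on nitrogen and that neither would act as a hydride toward the other. It reasoned that no easy pairing of a proton with a hydride would be available. The forecaster judged that a product with separated charges should be costly to make in the absence of any medium. It therefore expected a transition state that would look like the product. The forecaster held that a ring elimination of this kind should carry a large barrier through poor overlap, and that the cost of the product would add to it. For the geometry it expected the new bond between the hydrogens to be close to that of the free molecule but still somewhat stretched. It expected the bond from N8 to its hydrogen to be pulled out beyond a normal bond.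

Now the geometry from the calculation. The two bonds to nitrogen start as N8-H8 at 1.03 Å at the reactant end of the path and N9-H9 at 1.02 Å. The saddle point shows 0.91 Å for H8-H9 and 1.48 Å for N9-H9 and 1.70 Å for N8-H8 at the transition state. The departing pair ends as H8-H9 at 0.77 Å at the product end of the path. The vibration that carries the molecule over the top has a single imaginary frequency of 940i cm-1.

A word on the bookkeeping of bonds: by bond order is meant the Wiberg bond order in the IAO basis, by charge the IAO charge, at B3LYP-D3(BJ)/def2-SVP. On that scale, on average the three forming and breaking bonds stand at 63% of their change in bond order at the transition state. As for the course of the path, along the path the bonds change in one stage. The calculation also gives -0.03 e on H8 at the transition state and 0.07 e on H9.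

Next comes the cost. The convention is this: unless something else is named, an energy here is an electronic energy at ωB97M-V/def2-TZVP on geometries from B3LYP-D3(BJ)/def2-SVP in the gas phase, and a barrier is counted from the minimum at the reactant end of the path. The calculation gives a reaction energy of 64.6 kcal/mol in electronic energy between the minima at the two ends of the path at ωB97M-V/def2-TZVP//B3LYP-D3(BJ)/def2-SVP in the gas phase. For the climb itself, the same saddle point gives a barrier in electronic energy above the minimum at the reactant end of the path in the gas phase of 65.9 kcal/mol at B3LYP-D3(BJ)/def2-SVP, 79.0 kcal/mol at M06-2X/def2-TZVP and 76.9 kcal/mol at ωB97M-V/def2-TZVP.

The guesses can now be taken one at a time. On the height of the climb, the blind forecast of 72.0 kcal/mol for the barrier in electronic energy above the minimum at the reactant end of the path at ωB97M-V/def2-TZVP//B3LYP-D3(BJ)/def2-SVP in the gas phase came out 4.9 kcal/mol too low. On where the saddle point sits, the blind forecast that the transition state would be late holds: this is a late transition state. On the new bond, the blind forecast of 0.95 Å for H8-H9 at the transition state came out 0.04 Å too long, which counts as a hit. On the bond at N8, the forecast of 1.40 Å for N8-H8 came out 0.30 Å too short.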